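Here is the structure on our board: `Fc1cc2[n:9]([c:6](-[c:5]3[cH:3]ncn[c:7]3N([CH3:4])C)[n:1]c2cc1F)C1[CH2:2]C1`. We start at the dimethylamino group, whose nitrogen sits on C7 of a pyrimidine ring, and we step from C7 to C5, the ring carbon that holds the moving bond. Across C5-C6 we land on the carbon between N1 and N9 of a benzimidazole, which has fluorines on its benzene ring and a cyclopropyl group on N9. We mark C5-C6 as the moving part. What happens here is a rotation about the bond linking two aromatic rings, by way of the flat form. Around C5-C6, C7 bears a nitrogen substituent, C3 bears a hydrogen, N9 bears a branched alkyl carbon and N1 is bare. Energies and geometries are those of a neural network potential, OrbMol v2.

The forecaster looked at this drawing and reasoned from the sides of each ring. On the pyrimidine the amino group crowded one side while H3 left the other open, and on the benzimidazole the cyclopropyl group stood opposite a bare N1, so the flat form in question paired bulky with open on both sides and looked like the easier of the passages through the plane. It still seemed strained, with H3 pressing into the cyclopropyl ring, which could swing away and splay its bond angles, and with the amino nitrogen and its alkyl arms crowding N1 and its lone pair. The forecaster also judged that the amino group, already turned partly out of the pyrimidine plane by its neighbour, had to twist further or bend at the flat point and give up some of its donation into the electron-poor ring. Conjugation between the rings seemed to pay a little of this back at planarity. The forecaster settled on a moderate barrier, well below that of the opposite flat form, where amino met cyclopropyl. The minimum was pictured as strongly twisted but short of perpendicular, as some conjugation survived and the N1 side was fairly open.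

Now we turn to the calculation. The potential imitates ωB97M-V in def2-TZVPD. Going through the plane brings C7 past N1 and C3 past N9. Barriers count from the starting minimum, in gas-phase electronic energy. From there we find a climb of 12.7 kcal/mol to the saddle point. One starting conformer stands behind the barrier. On the barrier the forecaster said 8.0 kcal/mol, which is 4.7 kcal/mol too low. The second minimum sits 2.0 kcal/mol above the first, and we read a barrier of 10.7 kcal/mol for the way back. Next we look at the geometry. At the saddle point the angle between the two ring planes comes to 24°; it is about 55° in the form it leaves and about 55° in the form it reaches. For the twist at the start the guess, 55°, equals what was computed. Then we check the contacts. Where C7 passes N1, H4···N1 closes to 2.42 Å at the saddle. Where C3 passes N9, the nearest approach is H3···C2 at 2.25 Å. On the board we also note that the torsion angle C7-C5-C6-N9 measures 147° at the saddle. C5-C6 is 1.47 Å in the form it leaves, 1.48 Å at the saddle and 1.47 Å in the form it reaches. The angle C5-C6-N9 passes from 121° in the form it leaves to 124° at the transition state and to 123° in the form it reaches. The passage with C7 facing N9 was not computed.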